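The forecaster could see the structures and the bonds that change, and it could see no number of the calculation: no energy, no length, no bond order. Anyone reading a scheme on the whiteboard starts from the same place, so start with the drawing: `CC[N+:8](=[CH2:2])[O-:6].C[C:5](C(F)(F)F)=[CH2:7]>>CC[N:8]1[CH2:2][C@:5](C)(C(F)(F)F)[CH2:7][O:6]1`.

As drawn, from left to right, this step is a 1,3-dipolar cycloaddition of a nitrone to an alkene.

Partner A is `[CH2:2]=[N+:8]([O-:6])CC`, which bears C2, O6 and N8, and partner B is `[CH2:7]=[C:5](C)C(F)(F)F`, which bears C5 and C7.

Take partner A. C2 is a bare methylene end, double-bonded to N8. N8 carries the ethyl group and a formal positive charge, and O6 is bonded to N8 with a formal negative charge. Now partner B. C7 is a bare methylene end as well, double-bonded to C5, and C5 carries a methyl group and a trifluoromethyl group.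

Going across the arrow, C2-C5 forms and O6-C7 forms. C2-N8 drops to a single bond, and C5-C7 drops to a single bond. The product is a five-membered ring of N8, C2, C5, C7 and O6. The ring keeps the link between N8 and O6, and the ethyl group stays on N8. C2 ends up as a ring methylene between N8 and C5, and C7 ends up as a ring methylene between C5 and O6. C5 ends up bonded to four carbons, counting the methyl and trifluoromethyl groups.

The forecaster reasoned that the two groups on C5 would hold back C2-C5, which would stay the longer and less developed of the new bonds. It reasoned that O6-C7 could advance further at the open terminal carbon C7. The forecaster thought that the trifluoromethyl group would pull electron density toward C5, and it argued that this would favour carbon-carbon bond development there. The forecaster judged that the new quaternary centre at C5 would make the barrier somewhat higher than for a simple alkene with one substituent. It concluded that the barrier would lie at the upper end of what it thought likely for this step. The forecaster inferred that both new bonds would still be unfinished at the transition state, and it concluded that the transition state would be early.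

That leaves three things to check: the two distances, the height of the climb, and how far along the structure is at the top.

Begin with the new carbon-carbon bond. The optimised structure has C2-C5 measuring 2.20 Å at the transition state. The forecast of 2.38 Å for C2-C5 turned out 0.18 Å too long.

Move over to the oxygen end of the ring. Here the calculation has O6-C7 measuring 2.03 Å. The forecast of 2.15 Å for O6-C7 turned out 0.12 Å too long, which counts as a hit.

For scale, the product has C2-C5 measuring 1.56 Å at the product end of the path and O6-C7 measuring 1.42 Å. The motion across the saddle point comes with a single imaginary frequency of 387i cm-1. C2-C5 makes up 58% of the stretching of the two forming bonds in the imaginary mode, and O6-C7 makes up 42% of the stretching of the two forming bonds in the imaginary mode.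

Next is the height of the climb. Unless the sentence names something else, read every energy as enthalpy at ωB97M-V/def2-TZVP on geometries from B3LYP-D3(BJ)/def2-SVP in the gas phase and every barrier as measured from the separated molecules. With the saddle point and the minima on both sides kept as optimised at B3LYP-D3(BJ)/def2-SVP, the barrier in enthalpy above the separated molecules in the gas phase comes to 5.7 kcal/mol at B3LYP-D3(BJ)/def2-SVP, 9.9 kcal/mol at PBE0-D3(BJ)/def2-TZVP, 11.6 kcal/mol at ωB97X-D/6-311+G(d,p), 13.9 kcal/mol at ωB97X-D/def2-TZVP and 11.4 kcal/mol at ωB97M-V/def2-TZVP. The blind forecast of 15.0 kcal/mol for the barrier in enthalpy above the separated molecules at ωB97M-V/def2-TZVP//B3LYP-D3(BJ)/def2-SVP in the gas phase turned out 3.6 kcal/mol too high.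

Over the whole step the ring closure comes to a reaction energy that comes to -31.2 kcal/mol between the separate, relaxed molecules of the two sides, in enthalpy at ωB97M-V/def2-TZVP//B3LYP-D3(BJ)/def2-SVP in the gas phase. The barrier, counted from the separated molecules, rises by 1.3 kcal/mol on the way from the gas phase into the SMD (solvation model based on density) continuum model of toluene, at B3LYP-D3(BJ)/def2-SVP, in electronic energy. The barrier, counted from the separated molecules, rises by 2.1 kcal/mol on the way from the gas phase into the SMD (solvation model based on density) continuum model of acetonitrile, at B3LYP-D3(BJ)/def2-SVP, in electronic energy.

Bond orders come next, and charges are IAO charges and bond orders are Wiberg bond orders in the IAO basis, at B3LYP-D3(BJ)/def2-SVP. The two new links stand at C2-C5 with a bond order of 0.37 at the transition state and O6-C7 with a bond order of 0.41. The other bonds of the reacting core stand at C2-N8 with a bond order of 1.39, C5-C7 with a bond order of 1.45 and N8-O6 with a bond order of 1.21. C2-C5 has made 39% of its change in bond order, and O6-C7 has made 41% of its change in bond order. The two forming bonds have made 40% of their change in bond order on average. Between the two new links the structure has a synchronicity of 0.97 at the transition state. The blind forecast that the transition state would be early holds: this is an early transition state.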